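Look at the two structures with me. The forecaster pictured a swap of two neighbours: it reasoned that two substituents exchange places on two adjacent carbons in one act. Here is what you can read off the drawing yourself. The reactant is `[H]/N=[C:5](\[C:3](=C)[OH:2])[NH:6]C` and the product is `[H]/N=[C:5](\[OH:2])[C:3](=C)[NH:6]C`. In the reactant the hydroxyl oxygen O2 is bonded to C3, and the methylamino nitrogen N6 is bonded to C5. In the product O2 is bonded to C5 and N6 is bonded to C3. So N6-C3 forms, C5-O2 forms, C3-O2 breaks and N6-C5 breaks. The four reacting atoms make a ring of four atoms at the transition state.

What did the forecaster make of that? The forecaster reasoned that both migrating groups would have to bridge the same carbon-carbon bond at once, with four partial bonds around a four-centre core. It reasoned that such an arrangement should be very costly. The forecaster thought that the lone pairs on oxygen and nitrogen would permit the bridging, but it judged a hydroxyl group and a secondary amino group to be poor migrating groups. The forecaster argued that the conjugation of the migrating groups with the imine and the methylene group would be largely given up at the transition state. A very high barrier was expected from these thoughts.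

And the position of the transition state? The forecaster assumed that reactant and product would lie close in energy. It concluded that the transition state should be central. The two breaking bonds were expected to be stretched beyond their normal lengths, though not to the point of dissociation, and the forecaster guessed the same length for both.

Now you can turn to the calculation.

The energies are electronic energies at B3LYP-D3/TZVP in the gas phase, each side as the set optimised it: the energies and the saddle point come from the RGD1 data set, which assigned the saddle point to this reaction with a trained classifier and reports no path followed from it at a DFT level. Ours are the bond orders (Wiberg, IAO basis) and the IAO charges, at B3LYP-D3(BJ)/def2-SVP on the set's geometries.

What does the four-membered core look like? The calculation gives lengths of 2.44 Å for N6-C3 and 2.33 Å for C5-O2 and 1.30 Å for C3-O2 and 1.36 Å for N6-C5 at the transition state. How much bonding goes with these distances? For the two bonds to be made, the bond order of N6-C3 at the transition state, 0.01, and that of C5-O2, 0.01, are about the same. For the two bonds to be given up, the bond order of C3-O2 at the transition state, 1.37, is larger than that of N6-C5, 1.18. On the share of change in each of these two: C3-O2 has made -28% of its change in bond order at the transition state, and N6-C5 has made -1% of its change in bond order. Over the whole core, the four forming and breaking bonds have made -7% of their change in bond order on average.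

How high is the saddle point? The calculation gives a barrier of 66.2 kcal/mol above the reactant. Between the two sides it gives a -3.5 kcal/mol reaction energy. For the way back it gives a reverse barrier above the product that comes to 69.7 kcal/mol.

Now take the verdicts one at a time. On the height: the blind forecast of 65.0 kcal/mol for the barrier was 1.2 kcal/mol too low, which counts as a hit. On the carbon-oxygen bond that breaks: the blind forecast of 1.95 Å for C3-O2 at the transition state was 0.65 Å too long. On the carbon-nitrogen bond that breaks: the forecast of 1.95 Å for N6-C5 was 0.59 Å too long. On the position: the blind forecast that the transition state would be central does not hold: this is an early transition state.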